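`[Rh+2:5]<-1<-2<-3<-4(<-[n:3]5c(nc6ccc(Cl)cc6c5SCc5ccccc5)-c5[cH:4]cc(cc5)C)([O:6]C(=[O:1])C(C)(C)C)<-[cH]5[cH]1[cH]4[cH]2[cH-]35>>[Rh+2:5]<-1<-2<-3<-4<-5([c:4]6c(-c7[n:3]5c(c5c(ccc(Cl)c5)n7)SCc5ccccc5)ccc(C)c6)(<-[cH]5[cH-]4[cH]1[cH]2[cH]35)<-[O:6]=C(C(C)(C)C)[OH:1]` Start at the far end of the drawing, at the benzyl group, whose methylene carbon hangs on a sulfur. That sulfur sits on a quinazoline, which carries a chlorine on its benzo ring. Next to the sulfur-bearing carbon lies N3, which lends its electrons to Rh5. The carbon on the other side of N3 holds a phenyl ring with a methyl group opposite the attachment point, and the ortho carbon of that ring, C4, carries H4. That brings us to the metal. The ligands on Rh5 at the start include cyclopentadienyl and pivalate. O6 is the carboxylate oxygen on Rh5, and O1 is its partner on the same carbon. What happens here is a metalation of an aromatic carbon by rhodium, with the proton passed to a bound carboxylate. As drawn, Rh5-C4 and H4-O1 form, and C4-H4 breaks, closing a ring through N3 and C4 on the metal. Behind energies and geometries stands OrbMol v2, which is a neural network potential.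

Some things the drawing leaves open. How far does C4 already reach toward the metal? At the start C4 is within reach of Rh5, a contact that is not drawn. Which form of the carboxylate counts as the start? The start is the form with one arm of the carboxylate free, and the cost of reaching it from the chelate is not counted. What charge does the whole carry? The complex holds a single positive charge in all, and the counterion was left out.

Now follow the atoms through the three points. Rh5-C4 moves from 2.51 Å in the starting form to 2.20 Å at the top of the barrier and to 2.02 Å in the final form. C4-H4 is 1.08 Å in the starting form and 1.26 Å at the top of the barrier. H4-O1 moves from 1.42 Å at the top of the barrier to 0.98 Å in the final form. The angle C4-H4-O1 measures 165° at the top of the barrier. Rh5-O6 is 2.04 Å in the starting form, 2.09 Å at the top of the barrier and 2.16 Å in the final form. The angle O6-Rh5-C4 measures 100° at the top of the barrier. The angle N3-Rh5-C4 runs from 79° at the top of the barrier to 80° in the final form.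

Now the energies. OrbMol v2 approximates ωB97M-V/def2-TZVPD; a small network taught at this level on like steps corrected the electronic energies. Zero-point energy is left out of the electronic energies, while a hydrogen moves in this step. Values are gas-phase electronic energy, counted from the first minimum. This step has a barrier that comes to 5.8 kcal/mol. The barrier rests on a single initial conformer. The end lies 15.9 kcal/mol below the start.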